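The bonds to make in `CS(=O)(=O)[N:9]=[N+:6]=[N-:3].CCOC(=O)[C:5]#[CH:8]>>CCOC(=O)[c:5]1[n:9](S(C)(=O)=O)[n:6][n:3][cH:8]1` are N9-C5 and N3-C8. Nothing on this drawing has to break outright. C5-C8 starts as the triple bond of the alkyne and ends as a bond of the ring, and N6-N3 stays joined inside the old azide chain. Read the azide from its sulfonyl end: N9 carries the methylsulfonyl group, then comes N6, then the terminal N3. In the alkyne, C5 carries the ethyl ester group and C8 carries the hydrogen. So the sulfonyl end of the chain goes onto the ester-bearing carbon, and the two groups stand on neighbouring atoms of the product, N9 and C5. N9, N6, N3, C8 and C5 make up a five-membered ring.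

The step drawn here, read from left to right, is a 1,3-dipolar cycloaddition of an azide to an alkyne.

How high is the saddle point on the way to that ring? And if a paper quotes one figure for it, how far does that figure differ from one level to another?

The saddle point and the minima on both sides were optimised at B3LYP-D3(BJ)/def2-SVP. Every other level here is a single point on those geometries, so the structures stay put and only the energy recipe changes. The level is B3LYP-D3(BJ)/def2-SVP in the gas phase, the energies are given in electronic energy and a barrier is counted from the separated molecules, unless something else is named.

Before any height, I want to see what each change of level does. Swap the functional and keep the basis set of the geometry's own level: set against B3LYP-D3(BJ)/def2-SVP, ωB97X-D/def2-SVP//B3LYP-D3(BJ)/def2-SVP raises the barrier, counted from the separated molecules, by 5.4 kcal/mol; both barriers are in electronic energy in the gas phase. Now keep the functional and swap the basis set: set against B3LYP-D3(BJ)/def2-SVP, B3LYP-D3(BJ)/def2-TZVP//B3LYP-D3(BJ)/def2-SVP raises the barrier, counted from the separated molecules, by 5.6 kcal/mol; both barriers are in electronic energy in the gas phase. With both changed, set against B3LYP-D3(BJ)/def2-SVP, PBE0-D3(BJ)/def2-TZVP//B3LYP-D3(BJ)/def2-SVP raises the barrier, counted from the separated molecules, by 5.0 kcal/mol; both barriers are in electronic energy in the gas phase. My last level also changes both: set against B3LYP-D3(BJ)/def2-SVP, M06-2X/6-311+G(d,p)//B3LYP-D3(BJ)/def2-SVP raises the barrier, counted from the separated molecules, by 7.0 kcal/mol; both barriers are in electronic energy in the gas phase.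

Now the heights themselves, in the same order. The geometry's own level comes with a barrier that comes to 8.5 kcal/mol in electronic energy above the separated molecules at B3LYP-D3(BJ)/def2-SVP in the gas phase. Next stands a barrier that comes to 13.9 kcal/mol in electronic energy above the separated molecules at ωB97X-D/def2-SVP//B3LYP-D3(BJ)/def2-SVP in the gas phase. After that comes a barrier that comes to 14.1 kcal/mol in electronic energy above the separated molecules at B3LYP-D3(BJ)/def2-TZVP//B3LYP-D3(BJ)/def2-SVP in the gas phase. Then the calculation has a barrier that comes to 13.5 kcal/mol in electronic energy above the separated molecules at PBE0-D3(BJ)/def2-TZVP//B3LYP-D3(BJ)/def2-SVP in the gas phase. The list closes with a barrier that comes to 15.5 kcal/mol in electronic energy above the separated molecules at M06-2X/6-311+G(d,p)//B3LYP-D3(BJ)/def2-SVP in the gas phase.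

The other end of the path is the finished ring. How much energy lies between the two sides of the drawing? Starting again from the geometry's own level, the step has a reaction energy of -71.4 kcal/mol in electronic energy between the separate, relaxed molecules of the two sides at B3LYP-D3(BJ)/def2-SVP in the gas phase. Next stands a reaction energy of -76.2 kcal/mol in electronic energy between the separate, relaxed molecules of the two sides at ωB97X-D/def2-SVP//B3LYP-D3(BJ)/def2-SVP in the gas phase. After that comes a reaction energy of -60.1 kcal/mol in electronic energy between the separate, relaxed molecules of the two sides at B3LYP-D3(BJ)/def2-TZVP//B3LYP-D3(BJ)/def2-SVP in the gas phase. Then the calculation has a reaction energy of -70.1 kcal/mol in electronic energy between the separate, relaxed molecules of the two sides at PBE0-D3(BJ)/def2-TZVP//B3LYP-D3(BJ)/def2-SVP in the gas phase. The list closes with a reaction energy of -68.7 kcal/mol in electronic energy between the separate, relaxed molecules of the two sides at M06-2X/6-311+G(d,p)//B3LYP-D3(BJ)/def2-SVP in the gas phase.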